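Let us put both molecules on the board and read what hangs on the reacting atoms. The first is `Clc1cccc([C:9]#[N+:6][O-:2])c1`. Its carbon C9 carries the chlorophenyl ring, the chlorine sitting meta to the point of attachment, and C9 is drawn triply bonded to N6, which bears a formal positive charge. O2 is attached to N6 and bears the formal negative charge. The second is `COC(=O)[C:1]#[C:7]C(F)(F)F`. Here C1 and C7 are joined by a triple bond; C1 holds the methyl ester group and C7 holds the trifluoromethyl group.

Now the product, `COC(=O)[c:1]1[c:9](-c2cccc(Cl)c2)[n:6][o:2][c:7]1C(F)(F)F`. C9-C1 forms and O2-C7 forms, so the aryl-bearing carbon ends up next to the ester-bearing carbon, and the oxygen ends up on the carbon with the trifluoromethyl group. The product ring as drawn has five members: C1, C9, N6, O2 and C7. At the saddle point the reacting atoms form a ring of five atoms as well.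

What we want to know is how high the saddle point lies, and how the answer depends on the level we ask. We need a convention before any energy goes on the board: what follows is electronic energy at B3LYP-D3(BJ)/def2-SVP in the gas phase wherever nothing else is named, with each barrier counted from the separated molecules. All stationary points, the saddle point and the minima on either side, were optimised there, and every other level is a single point on those structures.

At the geometry's own level we write down a 3.9 kcal/mol barrier in electronic energy above the separated molecules at B3LYP-D3(BJ)/def2-SVP in the gas phase. For the whole step the calculation finds a reaction energy in electronic energy between the separate, relaxed molecules of the two sides at B3LYP-D3(BJ)/def2-SVP in the gas phase that comes to -84.0 kcal/mol.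

What comes of leaving the name of the basis set as it is and taking away the dispersion term from the name of the method? We get a 14.8 kcal/mol barrier in electronic energy above the separated molecules at B3LYP/def2-SVP//B3LYP-D3(BJ)/def2-SVP in the gas phase. Set against our starting number, in electronic energy in the gas phase, the change from B3LYP-D3(BJ)/def2-SVP to B3LYP/def2-SVP//B3LYP-D3(BJ)/def2-SVP raises the barrier, counted from the separated molecules, by 10.9 kcal/mol.

Next we keep the method's name with its dispersion term and exchange the basis set. This single point yields a 2.8 kcal/mol barrier in electronic energy above the separated molecules at B3LYP-D3(BJ)/6-31G(d)//B3LYP-D3(BJ)/def2-SVP in the gas phase. Here, in electronic energy in the gas phase, the change from B3LYP-D3(BJ)/def2-SVP to B3LYP-D3(BJ)/6-31G(d)//B3LYP-D3(BJ)/def2-SVP lowers the barrier, counted from the separated molecules, by 1.1 kcal/mol.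

Two levels remain, and they share a method name of their own. What does each give for this same saddle point? With the first of its two basis sets the result is an 8.3 kcal/mol barrier in electronic energy above the separated molecules at M06-2X/6-311+G(d,p)//B3LYP-D3(BJ)/def2-SVP in the gas phase. For the shift, in electronic energy in the gas phase, the change from B3LYP-D3(BJ)/def2-SVP to M06-2X/6-311+G(d,p)//B3LYP-D3(BJ)/def2-SVP raises the barrier, counted from the separated molecules, by 4.4 kcal/mol.

With the other basis set we note an 11.2 kcal/mol barrier in electronic energy above the separated molecules at M06-2X/def2-TZVP//B3LYP-D3(BJ)/def2-SVP in the gas phase. As the last entry on the board, in electronic energy in the gas phase, the change from B3LYP-D3(BJ)/def2-SVP to M06-2X/def2-TZVP//B3LYP-D3(BJ)/def2-SVP raises the barrier, counted from the separated molecules, by 7.3 kcal/mol.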